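Look at this reaction with me, and start with the groups around the reacting atoms: `C[C:4](=[O:3])[N:9](C)[C:1](N)=O>>C/[C:4]([O:3][C:1](N)=O)=[N:9]\C`. The steps of one class all share one pattern of changing bonds between the same elements; in this step a carbon-oxygen bond forms, a carbon-nitrogen bond breaks, a carbon-nitrogen single bond becomes a double bond and a carbon-oxygen double bond becomes a single bond; the members are steps that start from one molecule, taken from two public data sets and computed anew. In the steps of one class the same bonds change and the same ones share an atom; the members have at most 10 non-hydrogen atoms.

What is the reactant? It is a urea with an acetyl group on one of its two nitrogens. That nitrogen, N9, carries a methyl group, the acetyl carbon C4 and the carbonyl carbon C1, which makes three carbons on N9 and no hydrogen. What does C1 carry? It has its own doubly bonded oxygen and an amino group with two hydrogens. And C4? It has a methyl group and the doubly bonded oxygen O3. Now trace the chain: O3 is bonded to C4, C4 to N9, and N9 to C1, with O3 and C1 at the two ends. At the saddle point these four reacting atoms form a ring of four atoms. Which bonds change? C1-O3 forms and N9-C1 breaks. N9-C4 rises to a double bond, and C4-O3 drops to a single bond. What is new in the product? O3 now links C4 to C1, and N9 bears its methyl group and the double bond to C4.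

Both barriers are electronic energies in the gas phase, counted from the minimum at the reactant end of the path, on geometries from B3LYP-D3(BJ)/def2-SVP. -2.1 kcal/mol: by so much this step's barrier moves from M06-2X/def2-TZVP, 49.8 kcal/mol, to ωB97M-V/def2-TZVP, 47.7 kcal/mol. Among the 122 steps of its class computed alike the median move is -2.3 kcal/mol; between -3.6 kcal/mol and -1.6 kcal/mol lie eight of ten: this step lies inside that span. For a next step of this class computed alike, add the class's median to its barrier at M06-2X/def2-TZVP and allow 1.3 kcal/mol either way for the barrier at ωB97M-V/def2-TZVP: the sum lay that near in eight of ten or more of the steps counted. This step's own barriers, 49.8 kcal/mol at M06-2X/def2-TZVP and 47.7 kcal/mol at ωB97M-V/def2-TZVP, differ by 2.1 kcal/mol; the class's median added gives a sum of 47.5 kcal/mol, 0.2 kcal/mol away: within the allowance. This step is itself among the 122 steps counted.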